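In `C=CC[N:6]=[N+:4]=[N-:8]` the allyl group sits on N6, N4 stands in the middle of the three-nitrogen chain, and N8 at the end of that chain carries no substituent. In `N#C[C:7](C#N)=[CH2:3]` both cyano groups sit on C7, while C3 is a methylene end with two hydrogens and no other group. Each molecule offers two different ends: a substituted nitrogen and a terminal nitrogen on one side, a substituted carbon and a methylene carbon on the other. Two pairings are open, and each joins the molecules through two new bonds into a five-membered ring of three nitrogens and two carbons.

One pairing is drawn as `C=CC[N:6]=[N+:4]=[N-:8].N#C[C:7](C#N)=[CH2:3]>>C=CC[N:6]1[N:4]=[N:8][CH2:3][C:7]1(C#N)C#N`. Here N6-C7 and N8-C3 form, C7-C3 and N6-N4 drop to single bonds, and the product is `C=CC[N:6]1[N:4]=[N:8][CH2:3][C:7]1(C#N)C#N`. In that ring the allyl-bearing nitrogen is bonded to the carbon with both cyano groups, and N8 is bonded to the methylene carbon. This is the substituted carbon at substituted nitrogen path.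

The other pairing is drawn as `C=CC[N:6]=[N+:4]=[N-:8].N#C[C:7](C#N)=[CH2:3]>>C=CC[N:6]1[N:4]=[N:8][C:7](C#N)(C#N)[CH2:3]1`. Here N6-C3 and N8-C7 form, C3-C7 and N6-N4 drop to single bonds, and the product is `C=CC[N:6]1[CH2:3][C:7](C#N)(C#N)[N:8]=[N:4]1`. In this ring the allyl-bearing nitrogen is bonded to the methylene carbon, and N8 is bonded to the carbon with both cyano groups. This is the substituted carbon at terminal nitrogen path.

The two drawings share a good deal. The starting molecules are the same, N4 takes no new bond in either, and the double bond of the allyl group and both cyano groups are carried through as drawn. What separates the paths is which carbon meets which nitrogen. Three questions are then open. How far has each new bond come at each transition state? How high is each barrier? And how do the two transition states differ, atom by atom?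

Bond orders are Wiberg bond orders in the IAO basis and charges are IAO charges, at B3LYP-D3(BJ)/def2-SVP. Take the pairing that ties N6 to C7. N6-C7 has covered 28% of the way to its product bond order at the transition state of the substituted carbon at substituted nitrogen path, and N8-C3 has covered 50% of the way to its product bond order. Which of the two new bonds has come further there? At the transition state of the substituted carbon at substituted nitrogen path, N8-C3 is further along than N6-C7.

Now the other pairing. N6-C3 has covered 48% of the way to its product bond order at the transition state of the substituted carbon at terminal nitrogen path, and N8-C7 has covered 22% of the way to its product bond order. And the balance between its two new bonds? At the transition state of the substituted carbon at terminal nitrogen path, N8-C7 is less advanced than N6-C3. As for position, the transition state is early in both paths.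

That brings the discussion to the heights of the two barriers. Unless something else is named, an energy here is an electronic energy at ωB97M-V/def2-TZVP on geometries from B3LYP-D3(BJ)/def2-SVP in the gas phase and a barrier is counted from the separated molecules. In the calculation, going from the substituted carbon at substituted nitrogen path to the substituted carbon at terminal nitrogen path lowers the barrier in electronic energy above the separated molecules at ωB97M-V/def2-TZVP//B3LYP-D3(BJ)/def2-SVP in the gas phase by 6.2 kcal/mol, from 18.4 kcal/mol to 12.2 kcal/mol. The substituted carbon at terminal nitrogen path is favoured over the substituted carbon at substituted nitrogen path, of the paths computed. For the same two paths, the barrier in electronic energy above the separated molecules at B3LYP-D3(BJ)/def2-SVP in the gas phase on the substituted carbon at substituted nitrogen path, 11.5 kcal/mol, is higher than that on the substituted carbon at terminal nitrogen path, 6.6 kcal/mol.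

What of the two products? The reaction energy in electronic energy between the separate, relaxed molecules of the two sides at ωB97M-V/def2-TZVP//B3LYP-D3(BJ)/def2-SVP in the gas phase on the substituted carbon at substituted nitrogen path, -24.7 kcal/mol, is lower than that on the substituted carbon at terminal nitrogen path, -23.2 kcal/mol.

The charges at the two transition states remain, taken atom by atom. Start with the substituted nitrogen: the charge on N6 at the transition state of the substituted carbon at substituted nitrogen path, -0.16 e, and that at the transition state of the substituted carbon at terminal nitrogen path, -0.15 e, are about the same. The carbons come next. One path shows -0.07 e on C7 at the transition state of the substituted carbon at substituted nitrogen path and -0.22 e on C3. The other shows -0.15 e on C7 at the transition state of the substituted carbon at terminal nitrogen path and -0.17 e on C3. That leaves the terminal nitrogen: the charge on N8 at the transition state of the substituted carbon at terminal nitrogen path, -0.09 e, is more positive than that at the transition state of the substituted carbon at substituted nitrogen path, -0.16 e.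

Does the charge on N8 at the transition state go along with the barrier here?

In this pair the lower barrier in electronic energy above the separated molecules at ωB97M-V/def2-TZVP//B3LYP-D3(BJ)/def2-SVP in the gas phase goes with the less negative charge on N8 at the transition state.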